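As drawn in `C[C:1]([CH3:6])=[CH:5]/[CH:7]=[N:8]/c1ccccc1F>>C[C:1](=[CH2:6])/[CH:5]=[CH:7]\[NH:8]c1ccccc1F`, the reactant has two methyl groups on C1, and one of them is the carbon C6, which carries the migrating hydrogen H6. C1 is doubly bonded to C5, a carbon bearing one hydrogen, and C5 is joined to the imine carbon C7, which also bears one hydrogen. C7 is doubly bonded to N8, and N8 carries an aryl ring with fluorine on the ring carbon next to the one bonded to nitrogen. The step drawn here, read from left to right, is a [1,5] sigmatropic shift of hydrogen from a methyl group, cis to the imine carbon and facing the lone pair of nitrogen, to the nitrogen of a 1-azadiene, giving a dienamine. The H6-C6 bond breaks and the H6-N8 bond forms. Along the chain between these two atoms, C6-C1 rises to a double bond, C1-C5 drops to a single bond, C5-C7 rises to a double bond and C7-N8 drops to a single bond. In the product, C6 is a methylene end on C1, and N8 is an amine nitrogen bearing the former H6, C7 and the aryl ring. Electronic energies in the gas phase, barriers from the reactant at its lowest located minimum; both levels on geometries from B3LYP-D3(BJ)/def2-SVP. 27.3 kcal/mol at B3LYP/def2-SVP, 26.0 kcal/mol at B3LYP-D3(BJ)/def2-SVP: this step's barrier moves by -1.3 kcal/mol between the two. The median move among 193 steps of its class computed alike is -0.7 kcal/mol; eight of ten of those steps lie between -1.4 kcal/mol and -0.4 kcal/mol: this step lies inside that span. On a next step computed alike the B3LYP/def2-SVP barrier and the class's median together estimate the barrier that B3LYP-D3(BJ)/def2-SVP would give, allowance 0.7 kcal/mol: eight of ten or more of the steps counted came within the allowance. 1.3 kcal/mol is this step's miss with nothing added, 0.6 kcal/mol its miss with the median added (27.3 kcal/mol gives 26.6 kcal/mol, against 26.0 kcal/mol at B3LYP-D3(BJ)/def2-SVP); the second is within the allowance. This step belongs to the 193 steps counted.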